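In `[CH2:5]=[CH:2][CH:7]=[O:6].C1C[CH:4]=[CH:8]1>>C1C[C@@H:4]2[O:6][CH:7]=[CH:2][CH2:5][C@H:8]12` the bonds that have to be made are C5-C8 and O6-C4. Nothing has to be broken outright: every other change is a change of bond order between atoms that stay joined. One partner is the enal `[CH2:5]=[CH:2][CH:7]=[O:6]`, a chain of four heavy atoms, C5, C2, C7 and O6, with a double bond at each end. The other is the four-membered ring `[CH:4]1=[CH:8]CC1`, whose one double bond joins C4 and C8. As drawn, C4 and C8 carry the same substituents, one hydrogen and one ring methylene group each. The end atoms of the chain take the new bonds, C5 to C8 and O6 to C4. Three double bonds give way: C5-C2, C7-O6 and C8-C4 each drop to a single bond. C2-C7, the single bond in the middle of the chain, rises to a double bond. The product `[CH:2]1=[CH:7][O:6][C@H:4]2CC[C@H:8]2[CH2:5]1` therefore has a six-membered ring of O6, C7, C2, C5, C8 and C4, fused to the four-membered ring along C8-C4. Its one double bond lies between C2 and C7. The former carbonyl oxygen O6 is now an ether oxygen between C7 and C4, and C5 is a methylene group between C2 and C8. C4 and C8 are stereocentres in the product. The two methylene groups of the four-membered ring take no part in the bond changes, and no hydrogen moves. All six bond changes belong to the same step. At its saddle point the reacting atoms form a ring of six atoms, and the shape is exo.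

No structure was relaxed in a solvent: each number there rests on single points at the gas-phase geometries and is set against the gas phase; energies are electronic, at B3LYP-D3(BJ)/def2-SVP, the barrier counted from the complex of the two partners; 0.5 kcal/mol or less counts as about the same. For this step the calculation finds a barrier of 17.2 kcal/mol in the gas phase. Acetonitrile raises the barrier by 0.3 kcal/mol in the conductor-like model and raises it by 0.3 kcal/mol in SMD: both count as about the same as in the gas phase. Toluene raises the barrier by 0.1 kcal/mol in the conductor-like model and raises it by 0.2 kcal/mol in SMD: both count as about the same as in the gas phase. Acetonitrile and toluene leave the barrier about where the other does, 0.2 kcal/mol apart, both in the conductor-like model. Charges are IAO charges. The labelled atoms are C5, C2, C7 and O6 of the enal and C4 and C8 of the four-membered ring; at them C5-C8 and O6-C4 form, C2-C7 rises to a double bond, and C5-C2, C7-O6 and C8-C4 drop to single bonds. Signs aside, the labelled atoms bear 0.12 e less charge at the transition state than at the reactant end of the path. In every 100 steps computed alike whose labelled atoms bear over 0.10 e less charge, signs aside, at the transition state, acetonitrile in the conductor-like model lowers the barrier in 31, raises it in 33 and leaves it about the same in 36: this step belongs to the 36 with about the same barrier; in SMD acetonitrile leaves this step's barrier about the same.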